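The question asks how high the barrier of the step `COC(=O)[C:8]1=[C:6](OC)[C@@H:2]2CC[C@H:9]1[C:5]2=[O:3]>>COC(=O)[C:8]1=[CH:9]CC[CH:2]=[C:6]1OC.[C-:5]#[O+:3]` is and how that number depends on the kind of energy and the starting point of the count.

As drawn, the ester group sits on C8 and the methoxy group on C6, at the two ends of the C6-C8 double bond. C6 is joined to the bridgehead C2 and C8 to the bridgehead C9, and the ketone carbon C5 bridges C2 and C9. Two bonds break, C2-C5 and C9-C5. C2-C6 and C8-C9 rise to double bonds, C6-C8 drops to a single bond, and C5-O3 rises to the triple bond of carbon monoxide.

As drawn, from left to right, this step is a cheletropic loss of carbon monoxide from a cyclic ketone to a diene.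

One would expect the C6-C8 alkene to assist the departure of C5, and the developing diene conjugation should stabilise the transition state. The forecaster expected the ester and methoxy groups to lower the energy of the forming diene. The forecaster judged that the barrier would be moderate. On the energy of the whole step, the forecaster reasoned that two carbon-carbon bonds would be traded for the very strong triple bond of carbon monoxide. It expected a clearly downhill reaction that would not be enormous because a stable ketone would be consumed.

What follows is electronic energy at ωB97M-V/def2-TZVP on geometries from B3LYP-D3(BJ)/def2-SVP in the gas phase wherever nothing else is named, with each barrier counted from the reactant at its lowest located minimum.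

The calculation arrives at a barrier in electronic energy above the reactant at its lowest located minimum at ωB97M-V/def2-TZVP//B3LYP-D3(BJ)/def2-SVP in the gas phase that comes to 40.0 kcal/mol. The blind forecast of 27.0 kcal/mol for the barrier in electronic energy above the reactant at its lowest located minimum at ωB97M-V/def2-TZVP//B3LYP-D3(BJ)/def2-SVP in the gas phase lies 13.0 kcal/mol under the calculated value.

The first correction brings a barrier in electronic energy with zero-point energy above the reactant at its lowest located minimum at ωB97M-V/def2-TZVP//B3LYP-D3(BJ)/def2-SVP in the gas phase that comes to 37.2 kcal/mol. Thermal terms then give a barrier in enthalpy above the reactant at its lowest located minimum at ωB97M-V/def2-TZVP//B3LYP-D3(BJ)/def2-SVP in the gas phase that comes to 37.7 kcal/mol. The entropy term enters with a barrier in free energy (harmonic, 1 atm) above the reactant at its lowest located minimum at ωB97M-V/def2-TZVP//B3LYP-D3(BJ)/def2-SVP in the gas phase that comes to 36.4 kcal/mol. A different treatment of the soft vibrations yields a barrier in free energy (low modes after Grimme, 1 atm) above the reactant at its lowest located minimum at ωB97M-V/def2-TZVP//B3LYP-D3(BJ)/def2-SVP in the gas phase that comes to 36.7 kcal/mol.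

The standard state of a free energy for dissolved species is the reference concentration at which every species is taken to be present. Changing the standard state gives a barrier in free energy (harmonic, 1 M) above the reactant at its lowest located minimum at ωB97M-V/def2-TZVP//B3LYP-D3(BJ)/def2-SVP in the gas phase that comes to 36.4 kcal/mol and a barrier in free energy (low modes after Grimme, 1 M) above the reactant at its lowest located minimum at ωB97M-V/def2-TZVP//B3LYP-D3(BJ)/def2-SVP in the gas phase that comes to 36.7 kcal/mol.

The count also has a second starting point, with a barrier in electronic energy above the minimum at the reactant end of the path at ωB97M-V/def2-TZVP//B3LYP-D3(BJ)/def2-SVP in the gas phase that comes to 38.7 kcal/mol.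

Now for where the step leads. The path ends with a 6.3 kcal/mol reaction energy in electronic energy between the minima at the two ends of the path at ωB97M-V/def2-TZVP//B3LYP-D3(BJ)/def2-SVP in the gas phase. The geometry method gives a 9.0 kcal/mol reaction energy in electronic energy between the minima at the two ends of the path at B3LYP-D3(BJ)/def2-SVP in the gas phase. The separated products give a 9.8 kcal/mol reaction energy in electronic energy between the separate, relaxed molecules of the two sides at ωB97M-V/def2-TZVP//B3LYP-D3(BJ)/def2-SVP in the gas phase. The blind forecast of -15.0 kcal/mol for the reaction energy in electronic energy between the separate, relaxed molecules of the two sides at ωB97M-V/def2-TZVP//B3LYP-D3(BJ)/def2-SVP in the gas phase lies 24.8 kcal/mol under the calculated value.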